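Let us start at the reactant end of the path, with the two molecules as you see them drawn: `CC(=O)[CH:4]=[N+:3]=[N-:9].COC(=O)O[CH:8]=[C:1](C)C>>COC(=O)O[C@H:8]1[C@H:4](C(C)=O)[N:3]=[N:9][C:1]1(C)C`. The step drawn here, read from left to right, is a 1,3-dipolar cycloaddition of a diazo compound to an alkene.

Look at the left-hand molecule. C4 carries one hydrogen and an acetyl group, and a double bond joins it to N3, which bears the formal positive charge. N9 sits at the end of the chain and bears the formal negative charge. Now take the right-hand molecule. C8 carries one hydrogen and the oxygen of a methyl carbonate group, C1 carries two methyl groups, and these two carbons share a double bond.

Compare the two sides of the arrow, and you can read off what has to change. Two bonds form: C4-C8 and N9-C1. C4-N3 drops to a single bond, and C8-C1 drops to a single bond. The product has a ring of five atoms, and you can walk round it from C8 to C4, on to N3 and N9, then to C1 and back to C8. C4 keeps its acetyl group, C8 keeps its carbonate oxygen, and C1 keeps both methyl groups. The formal charges of the left-hand molecule are gone on the right.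

Two conventions for what comes next. From here on, energies are given in electronic energy at B3LYP-D3(BJ)/def2-SVP in the gas phase and a barrier is counted from the complex of the two partners, unless something else is named. Likewise, by bond order is meant the Wiberg bond order in the IAO basis, by charge the IAO charge.

Now put your eye on two pairs of atoms, C4 with C8 and N9 with C1. 4% into the stretch of the path in which the bonds change, the electronic energy at B3LYP-D3(BJ)/def2-SVP in the gas phase stands at 14.1 kcal/mol above the complex of the two partners; C4-C8 is 2.62 Å long (bond order 0.06), N9-C1 is 2.47 Å long (0.06).

Where on this stretch does the transition state lie? The transition state lies at 41% of the stretch of the path in which the bonds change. The same four atoms, C4, C8, N9 and C1, are the ones to read there. 41% into the stretch of the path in which the bonds change, the electronic energy at B3LYP-D3(BJ)/def2-SVP in the gas phase stands at 25.7 kcal/mol above the complex of the two partners; C4-C8 is 2.24 Å long (bond order 0.36), N9-C1 is 2.12 Å long (0.37). In the optimised transition state the reacting atoms form a ring of five atoms, and the carbonyl group on C4 is s-cis, with its oxygen on the same side of its bond to C4 as the double bond C4-N3.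

How high is the climb to that point? The calculation gives a 25.7 kcal/mol barrier at B3LYP-D3(BJ)/def2-SVP in the gas phase, in electronic energy, above the complex of the two partners, and beside it stands a 28.1 kcal/mol barrier at ωB97M-V/def2-TZVP//B3LYP-D3(BJ)/def2-SVP in the gas phase, in electronic energy, above the complex of the two partners.

Do C4-C8 and N9-C1 change one after the other, or together? Along the path N9-C1 and C4-C8 change together. C4-C8 has made half of its change by 50% of the stretch of the path in which the bonds change, and N9-C1 has made half of its change by 49% of that stretch. The path has a single stage.

At 41% of the stretch of the path in which the bonds change, the path is not yet at its end: the energy there lies 41.5 kcal/mol above the minimum at the product end of the path. The step has a reaction energy of -15.8 kcal/mol at B3LYP-D3(BJ)/def2-SVP in the gas phase, in electronic energy, between the minima at the two ends of the path. B3LYP-D3(BJ)/def2-SVP puts this step's reaction energy too high: on the same geometries ωB97M-V/def2-TZVP gives -25.1 kcal/mol.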